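Start with what you can read off the drawing: `C[c:1]1[cH:7][cH:5]c(=O)o[cH:6]1.C1CC1[C:2]#[CH:3]>>C[C:1]1=[CH:7][C@@H:5]2C(=O)O[C@H:6]1[C:2](C1CC1)=[CH:3]2`. C5 carries a hydrogen and sits next to the carbonyl carbon. C6 carries a hydrogen and is bonded to the ring oxygen. The methyl group stands on C1, which is bonded to both C6 and C7 and gains no new partner. On the alkyne, C2 bears the cyclopropyl group and C3 bears a hydrogen.

Which bonds must form? The new bonds are C5-C3 and C6-C2. C7-C1 gains double-bond character, C5-C7 and C1-C6 drop to single bonds, and the triple bond C3-C2 ends as a double bond. The step drawn here, read from left to right, is a Diels-Alder reaction of a 2-pyrone with an alkyne.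

What should all this cost? The forecaster reasoned that disrupting the pyrone ring would take energy. It thought the methyl group on C1 would add little. It judged the cyclopropyl alkyne a poorly matched partner that would have to bend out of its linear shape. The forecaster concluded that these costs would pile onto the barrier. The forecaster reasoned that two new bonds in place of two pi bonds would release energy, and it thought that giving up the pyrone ring and forming a bridged lactone would take back much of that gain.

So how high is the climb? Before any number, you need the convention: unless something else is named, an energy here is an electronic energy at ωB97M-V/def2-TZVP on geometries from B3LYP-D3(BJ)/def2-SVP in the gas phase, and a barrier is counted from the separated molecules. The calculation gives a barrier in electronic energy above the separated molecules at ωB97M-V/def2-TZVP//B3LYP-D3(BJ)/def2-SVP in the gas phase that comes to 23.4 kcal/mol. The blind forecast of 28.0 kcal/mol for the barrier in electronic energy above the separated molecules at ωB97M-V/def2-TZVP//B3LYP-D3(BJ)/def2-SVP in the gas phase came out 4.6 kcal/mol too high.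

From where do you count? The separated molecules are one zero, and the complex of the two partners is another. Count from that complex and you get a barrier in electronic energy above the complex of the two partners at ωB97M-V/def2-TZVP//B3LYP-D3(BJ)/def2-SVP in the gas phase that comes to 28.2 kcal/mol. Now compare the two zeros directly. Counted from the complex of the two partners the barrier in electronic energy at B3LYP-D3(BJ)/def2-SVP in the gas phase is 6.7 kcal/mol higher than counted from the separated molecules. Keep basis-set superposition in mind: with a double-zeta basis, partners that sit close use each other's basis functions, so the complex and the saddle point both come out a few kcal/mol too low relative to the separated molecules.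

What happens if you keep the geometries and change the method? With the saddle point and the minima on both sides kept as optimised at B3LYP-D3(BJ)/def2-SVP, the barrier in electronic energy above the separated molecules in the gas phase comes to 19.7 kcal/mol at B3LYP-D3(BJ)/def2-SVP, 21.1 kcal/mol at M06-2X/6-31G(d), 22.9 kcal/mol at ωB97X-D/def2-SVP, 26.0 kcal/mol at ωB97X-D/def2-TZVP and 23.4 kcal/mol at ωB97M-V/def2-TZVP. Take the shifts in turn: set against B3LYP-D3(BJ)/def2-SVP, M06-2X/6-31G(d)//B3LYP-D3(BJ)/def2-SVP raises the barrier, counted from the separated molecules, by 1.4 kcal/mol, both in electronic energy in the gas phase. Then, set against B3LYP-D3(BJ)/def2-SVP, ωB97X-D/def2-SVP//B3LYP-D3(BJ)/def2-SVP raises the barrier, counted from the separated molecules, by 3.2 kcal/mol, both in electronic energy in the gas phase. And set against B3LYP-D3(BJ)/def2-SVP, ωB97X-D/def2-TZVP//B3LYP-D3(BJ)/def2-SVP raises the barrier, counted from the separated molecules, by 6.3 kcal/mol, both in electronic energy in the gas phase.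

The solvent comes last. Going from the gas phase to a conductor-like polarizable continuum model of acetonitrile at B3LYP-D3(BJ)/def2-SVP, in electronic energy, raises the barrier, counted from the separated molecules, by 1.4 kcal/mol. Likewise, going from the gas phase to the SMD (solvation model based on density) continuum model of acetonitrile at B3LYP-D3(BJ)/def2-SVP, in electronic energy, raises the barrier, counted from the separated molecules, by 1.3 kcal/mol. Then comes the other solvent: going from the gas phase to a conductor-like polarizable continuum model of toluene at B3LYP-D3(BJ)/def2-SVP, in electronic energy, moves the barrier, counted from the separated molecules, by 0.8 kcal/mol, which counts as about the same. The second model completes the set: going from the gas phase to the SMD (solvation model based on density) continuum model of toluene at B3LYP-D3(BJ)/def2-SVP, in electronic energy, moves the barrier, counted from the separated molecules, by 0.9 kcal/mol, which counts as about the same.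

Where does the step lead? The path ends with a reaction energy of -35.7 kcal/mol in electronic energy between the minima at the two ends of the path at ωB97M-V/def2-TZVP//B3LYP-D3(BJ)/def2-SVP in the gas phase. The step also shows a reaction energy of -31.3 kcal/mol in electronic energy between the minima at the two ends of the path at B3LYP-D3(BJ)/def2-SVP in the gas phase. The calculation adds a reaction energy of -41.0 kcal/mol in electronic energy between the separate, relaxed molecules of the two sides at ωB97M-V/def2-TZVP//B3LYP-D3(BJ)/def2-SVP in the gas phase. The blind forecast of -14.0 kcal/mol for the reaction energy in electronic energy between the separate, relaxed molecules of the two sides at ωB97M-V/def2-TZVP//B3LYP-D3(BJ)/def2-SVP in the gas phase came out 27.0 kcal/mol too high.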